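Question: for the step `COc1ccccc1[C:5]#[N+:1][CH-:9][C:3](C(F)(F)F)=[CH2:8]>>COc1ccccc1[C:5]1=[N:1][CH:9]=[C:3](C(F)(F)F)[CH2:8]1`, how high is the barrier at each level of theory applied to the same optimised structures?

Answer: the bond to be made is C5-C8, and as drawn no bond breaks. C5 carries the methoxy-bearing aryl ring, C3 carries the trifluoromethyl group, and C8 is a methylene end. In the product, C5, N1, C9, C3 and C8 make up a five-membered ring. C5-N1 passes from a triple to a double bond, C9-C3 rises to a double bond, and C3-C8 drops to a single bond. As drawn, from left to right, this step is a 1,5-electrocyclisation of a C-vinyl nitrile ylide.

The saddle point and the minima on both sides were optimised at B3LYP-D3(BJ)/def2-SVP in the gas phase, and every other level is a single point on those structures. How high is the barrier at that level, how high is it at the others, and how far apart do the values stand? Energies are given in electronic energy at B3LYP-D3(BJ)/def2-SVP in the gas phase and a barrier is counted from the reactant at its lowest located minimum, unless something else is named.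

Closing C5-C8 means crossing a barrier of 13.9 kcal/mol at B3LYP-D3(BJ)/def2-SVP in the gas phase, in electronic energy, above the reactant at its lowest located minimum. A single point in another basis set gives a barrier of 12.6 kcal/mol at B3LYP-D3(BJ)/6-31G(d)//B3LYP-D3(BJ)/def2-SVP in the gas phase, in electronic energy, above the reactant at its lowest located minimum, and a third basis set gives a barrier of 12.1 kcal/mol at B3LYP-D3(BJ)/def2-TZVP//B3LYP-D3(BJ)/def2-SVP in the gas phase, in electronic energy, above the reactant at its lowest located minimum. Turning to another functional, the calculation gives a barrier of 13.5 kcal/mol at M06-2X/6-31G(d)//B3LYP-D3(BJ)/def2-SVP in the gas phase, in electronic energy, above the reactant at its lowest located minimum. With a further basis set there comes a barrier of 13.1 kcal/mol at M06-2X/6-311+G(d,p)//B3LYP-D3(BJ)/def2-SVP in the gas phase, in electronic energy, above the reactant at its lowest located minimum. A third functional, in the first basis set again, gives a barrier of 12.8 kcal/mol at ωB97X-D/def2-SVP//B3LYP-D3(BJ)/def2-SVP in the gas phase, in electronic energy, above the reactant at its lowest located minimum.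

And what does the ring closure release at each level? At the level of the geometry, the step has a reaction energy of -43.2 kcal/mol at B3LYP-D3(BJ)/def2-SVP in the gas phase, in electronic energy, between the reactant and the product, each at its lowest located minimum. The two other basis sets of the first functional give a reaction energy of -45.3 kcal/mol at B3LYP-D3(BJ)/6-31G(d)//B3LYP-D3(BJ)/def2-SVP in the gas phase, in electronic energy, between the reactant and the product, each at its lowest located minimum and a reaction energy of -42.8 kcal/mol at B3LYP-D3(BJ)/def2-TZVP//B3LYP-D3(BJ)/def2-SVP in the gas phase, in electronic energy, between the reactant and the product, each at its lowest located minimum. The second functional gives a reaction energy of -50.8 kcal/mol at M06-2X/6-31G(d)//B3LYP-D3(BJ)/def2-SVP in the gas phase, in electronic energy, between the reactant and the product, each at its lowest located minimum and a reaction energy of -49.5 kcal/mol at M06-2X/6-311+G(d,p)//B3LYP-D3(BJ)/def2-SVP in the gas phase, in electronic energy, between the reactant and the product, each at its lowest located minimum. The third functional gives a reaction energy of -51.8 kcal/mol at ωB97X-D/def2-SVP//B3LYP-D3(BJ)/def2-SVP in the gas phase, in electronic energy, between the reactant and the product, each at its lowest located minimum.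

Now the shifts of the barrier against the level of the geometry, in the same order of levels. For the first single point, in electronic energy in the gas phase, the change from B3LYP-D3(BJ)/def2-SVP to B3LYP-D3(BJ)/6-31G(d)//B3LYP-D3(BJ)/def2-SVP lowers the barrier, counted from the reactant at its lowest located minimum, by 1.3 kcal/mol. For the second, in electronic energy in the gas phase, the change from B3LYP-D3(BJ)/def2-SVP to B3LYP-D3(BJ)/def2-TZVP//B3LYP-D3(BJ)/def2-SVP lowers the barrier, counted from the reactant at its lowest located minimum, by 1.8 kcal/mol. With the second functional, in electronic energy in the gas phase, the change from B3LYP-D3(BJ)/def2-SVP to M06-2X/6-31G(d)//B3LYP-D3(BJ)/def2-SVP moves the barrier, counted from the reactant at its lowest located minimum, by 0.4 kcal/mol: the two values count as about the same. In its further basis set, in electronic energy in the gas phase, the change from B3LYP-D3(BJ)/def2-SVP to M06-2X/6-311+G(d,p)//B3LYP-D3(BJ)/def2-SVP moves the barrier, counted from the reactant at its lowest located minimum, by 0.8 kcal/mol: the two values count as about the same. For the third functional, in electronic energy in the gas phase, the change from B3LYP-D3(BJ)/def2-SVP to ωB97X-D/def2-SVP//B3LYP-D3(BJ)/def2-SVP lowers the barrier, counted from the reactant at its lowest located minimum, by 1.1 kcal/mol.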